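The forecaster could see two drawn molecules, the labelled atoms and the list of bonds that change. It could see no energy, no length and no bond order from the calculation. Here partner A is `COC(=O)[C:1](C#N)=[N+:9]=[N-:7]`, which bears C1, N7 and N9, and partner B is `[CH2:3]=[CH:4]C(N)=O`, which bears C3 and C4. In partner A, C1 carries a methyl ester group and a cyano group, and it is joined through N9 to the terminal nitrogen N7. In partner B, C4 carries the primary amide group and C3 is the methylene end of the alkene. In the product a five-membered ring has closed. C1-C4 forms and N7-C3 forms, and the alkene bond C4-C3 drops to a single bond, as does C1-N9.

From these drawings the forecaster reasoned that both partners are electron-poor, given the ester and cyano groups on one and the amide on the other. It argued that two such partners would be poorly suited to each other in orbital terms, so the barrier should lie above that of a simple diazoalkane adding to an acrylate. For the geometry, the forecaster thought that C1 is the end of the dipole with the dominant orbital coefficient, so the carbon-carbon contact should be the tighter of the two. It expected the contact from N7 to the methylene end to stay clearly longer, since the forecaster judged the terminal nitrogen to be a weaker partner and the methylene end to be only weakly polarised. The forecaster reasoned that the ring closure should release a good deal of energy, because two sigma bonds would be bought with two pi bonds. It therefore expected a transition state that comes before the midpoint, with both new bonds still stretched.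

Now to the computed geometry, where the reacting atoms form a ring of five atoms at the saddle point. The optimised structure has C1-C4 measuring 2.29 Å at the transition state. On this carbon-carbon distance, the forecast of 2.25 Å for C1-C4 came out 0.04 Å too short, which counts as a hit. The other new contact shows N7-C3 measuring 2.00 Å. The forecast of 2.55 Å for N7-C3 came out 0.55 Å too long. For reference, the finished ring has C1-C4 measuring 1.54 Å at the product end of the path and N7-C3 measuring 1.47 Å.

The cost of reaching this geometry is the next question, and a convention is needed for it: the level is ωB97X-D/def2-TZVP//B3LYP-D3(BJ)/def2-SVP in the gas phase and the energies are given in electronic energy, unless something else is named; a barrier is counted from the separated molecules. Bending the two molecules into shape is one part of the bill, and the electronic distortion energy of partner A at B3LYP-D3(BJ)/def2-SVP in the gas phase, 28.0 kcal/mol, is larger than that of partner B, 8.9 kcal/mol. Set against that stands an electronic interaction energy of -25.0 kcal/mol between the two distorted partners at the transition state at B3LYP-D3(BJ)/def2-SVP in the gas phase. The orbital energies were also at the centre of the reasoning from the drawings, and in the calculation the gap from the HOMO of partner A to the LUMO of partner B at B3LYP-D3(BJ)/def2-SVP, 6.4 eV, is larger than the gap from the HOMO of partner B to the LUMO of partner A at B3LYP-D3(BJ)/def2-SVP, 4.0 eV. The height of the climb depends on the method chosen: keeping the structures of the saddle point and of the minima on both sides as B3LYP-D3(BJ)/def2-SVP gave them, the barrier in electronic energy above the separated molecules in the gas phase is 12.0 kcal/mol at B3LYP-D3(BJ)/def2-SVP, 16.3 kcal/mol at B3LYP-D3(BJ)/def2-TZVP, 11.4 kcal/mol at PBE0-D3(BJ)/def2-SVP, 16.6 kcal/mol at ωB97X-D/def2-SVP and 20.9 kcal/mol at ωB97X-D/def2-TZVP. Against the last of these values, the blind forecast of 18.0 kcal/mol for the barrier in electronic energy above the separated molecules at ωB97X-D/def2-TZVP//B3LYP-D3(BJ)/def2-SVP in the gas phase came out 2.9 kcal/mol too low. Beyond the saddle point the ring closure ends with a reaction energy in electronic energy between the separate, relaxed molecules of the two sides at ωB97X-D/def2-TZVP//B3LYP-D3(BJ)/def2-SVP in the gas phase that comes to -25.8 kcal/mol.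

What remains is how far the bonds have come at the saddle point. For this, bond orders are Wiberg bond orders in the IAO basis and charges are IAO charges, at B3LYP-D3(BJ)/def2-SVP. By that count C1-C4 has made 33% of its change in bond order at the transition state, and N7-C3 has made 46% of its change in bond order. Across the pair, on average the two forming bonds stand at 40% of their change in bond order. Regarding the position of the saddle point along the path, the blind forecast that the transition state would be early holds: the transition state is early.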